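What sits on the reacting atoms? The reaction as drawn is `CC(C)(C)O[C:8](=[CH2:2])[CH2:5][Se@@:6](C)=[O:1]>>CC(C)(C)O[C:8]([CH2:2][O:1][Se:6]C)=[CH2:5]`. In the reactant, `[CH2:2]=[C:8]([CH2:5][Se@@:6](C)=[O:1])OC(C)(C)C`, C8 carries a tert-butoxy group through that group's oxygen. C8 is the middle carbon of a three-carbon unit. On one side, a double bond joins it to C2, a terminal methylene that bears hydrogens alone. On the other side, a single bond joins it to C5, a methylene that carries the selenium atom Se6. Se6 bears a methyl group and a doubly bonded oxygen, O1, and it is drawn with a defined configuration.

What kind of step is this?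

As drawn, from left to right, this step is a [2,3]-sigmatropic rearrangement of an allylic sulfoxide or selenoxide (the Mislow-Evans type).

Which bonds change, and between which atoms? One bond forms, one breaks, and three change their order. The new bond is C2-O1, which joins the methylene end of the unit to the oxygen on selenium. C5-Se6 breaks, which parts the selenium from the carbon that carried it. Se6-O1 drops to a single bond. Within the carbon unit, C2-C8 drops to a single bond and C8-C5 rises to a double bond.

What shape do the reacting atoms take on the way? At the saddle point, O1, Se6, C5, C8 and C2 form a ring of five atoms.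

What is new in the product? In `[CH2:5]=[C:8]([CH2:2][O:1][Se:6]C)OC(C)(C)C`, C2 bears O1, and O1 bears Se6 with its methyl group. C5 is now the terminal methylene, doubly bonded to C8, which keeps the tert-butoxy group.

Gas phase, electronic energies, barriers from the reactant at its lowest located minimum; the geometries come from B3LYP-D3(BJ)/def2-SVP. From B3LYP/def2-SVP to B3LYP-D3(BJ)/def2-SVP this step's barrier goes from 15.2 kcal/mol to 13.4 kcal/mol: by -1.8 kcal/mol. That move has a median of -0.8 kcal/mol in its class (63 steps computed alike) and runs from -1.4 kcal/mol to 0.0 kcal/mol in eight of ten: this step lies under the lower end of that span. The barrier at B3LYP/def2-SVP with the class's median added came within 0.8 kcal/mol of the barrier at B3LYP-D3(BJ)/def2-SVP in eight of ten or more of these steps: allow for as much on a next step of the class. This step's own sum, 14.4 kcal/mol, misses its barrier at B3LYP-D3(BJ)/def2-SVP by 1.0 kcal/mol: more than the allowance; taken as it is, the barrier at B3LYP/def2-SVP misses that at B3LYP-D3(BJ)/def2-SVP by 1.8 kcal/mol; this step is one of the 63 steps counted. B3LYP-D3(BJ)/def2-SVP puts this step's barrier too low: on the same geometries ωB97M-V/def2-TZVP gives 23.6 kcal/mol.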